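The bonds that change carry the labels of `COC(=O)[CH:8]=[N+:4]=[N-:1].CC[CH:7]=[S:6]>>CC[C@@H:7]1[N:1]=[N:4][C@H:8](C(=O)OC)[S:6]1`: C8-S6 forms, N1-C7 forms, C8-N4 drops to a single bond, and S6-C7 drops to a single bond. The step drawn here, read from left to right, is a 1,3-dipolar cycloaddition of a diazo compound to a thiocarbonyl group. The diazo compound is methyl diazoacetate: C8 bears one hydrogen and the methyl ester group and is double-bonded to N4, which carries a formal positive charge, and the terminal N1 carries a formal negative charge. The thiocarbonyl compound is propanethial, in which C7 bears one hydrogen and an ethyl group and is double-bonded to S6. The product is a five-membered ring of S6, C7, N1, N4 and C8 with no formal charge on any atom; C7 now bears sulfur and nitrogen beside its hydrogen and ethyl group, C8 bears sulfur and nitrogen beside its hydrogen and ester group, and the drawing fixes the configuration at both carbons. Geometries from B3LYP-D3(BJ)/def2-SVP; on them electronic energies in the gas phase, barriers from the separated molecules. At B3LYP-D3(BJ)/def2-SVP this step's barrier is 3.1 kcal/mol, at ωB97M-V/def2-TZVP 7.8 kcal/mol: a move by +4.7 kcal/mol. Over 41 steps of the class, computed alike, that change has a median of +4.2 kcal/mol; its middle eight tenths run from +3.2 kcal/mol to +5.0 kcal/mol: this step lies inside that span. For a next step of this class computed alike, add the class's median to its barrier at B3LYP-D3(BJ)/def2-SVP and allow 1.0 kcal/mol either way for the barrier at ωB97M-V/def2-TZVP: in the class itself that held for eight of ten or more of the steps. This step's own barriers, 3.1 kcal/mol at B3LYP-D3(BJ)/def2-SVP and 7.8 kcal/mol at ωB97M-V/def2-TZVP, differ by 4.7 kcal/mol; with the median added the sum reads 7.3 kcal/mol and misses by 0.5 kcal/mol: within the allowance. The 41 steps counted do not include this step.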